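What does it cost to close a five-membered ring across a carbonyl group? I start from the drawing: `N#CC[C:5]#[N+:4][S-:8].C[C:6](c1ncco1)=[O:2]>>C[C@@:6]1(c2ncco2)[C:5](CC#N)=[N:4][S:8][O:2]1`. As drawn, from left to right, this step is a 1,3-dipolar cycloaddition of a nitrile sulfide to a carbonyl group. This way round is one of two ways in which these two partners could add; calculation alone does not settle which way such partners take in an experiment.

I sort out who is who. Partner A is `N#CC[C:5]#[N+:4][S-:8]`, which bears N4, C5 and S8, and partner B is `C[C:6](=[O:2])c1ncco1`, which bears O2 and C6. In partner A, N4 stands in the middle, with a formal plus charge. S8 stands at one end, with a formal minus charge. C5 stands at the other end and carries a methylene group, which holds a cyano group. In partner B, C6 carries a methyl group and an oxazole ring, and it is double-bonded to O2.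

Now the bonds. Two bonds form: C5-C6 and S8-O2. The ring then runs C6, C5, N4, S8, O2. C6-O2 drops to a single bond. C5-N4 is drawn triple on the left and double on the right. That is my inventory, and I commit to it.

Three questions stand open. How long are the new bonds at the saddle point? How far has each one come? Where does that point lie between the two ends?

I take the lengths. The saddle point has C5-C6 at 1.99 Å and S8-O2 at 2.36 Å at the transition state. At the other end of the path I find C5-C6 measuring 1.55 Å at the product end of the path and S8-O2 measuring 1.73 Å.

Lengths alone leave the second question open, so I need a measure of bonding. Here bond orders are Wiberg bond orders in the IAO basis and charges are IAO charges, at B3LYP-D3(BJ)/def2-SVP. The transition state is central, and the path has a single stage. C5-C6 has made 46% of its change in bond order at the transition state. S8-O2 has made 37% of its change in bond order. The bond order of S8-O2 at the transition state, 0.31, is smaller than that of C5-C6, 0.43. I check the two old bonds at the same point and find C5-N4 with a bond order of 2.02 at the transition state and C6-O2 with a bond order of 1.46.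

What happens to the charge at the ends of the new sulfur-oxygen bond? On sulfur I read -0.08 e on S8 at the reactant end of the path, then 0.31 e on S8 at the transition state. On oxygen I read -0.38 e on O2 at the reactant end of the path, then -0.45 e on O2 at the transition state.

Now I can ask about height. Energies need a convention: unless something else is named, barriers are counted from the complex of the two partners and given in free energy (low modes after Grimme, 1 atm), in the gas phase, at M06-2X/def2-TZVP//B3LYP-D3(BJ)/def2-SVP. The price of the ring is a 27.2 kcal/mol barrier above the complex of the two partners, in free energy (low modes after Grimme, 1 atm) at M06-2X/def2-TZVP//B3LYP-D3(BJ)/def2-SVP in the gas phase.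

What does bending each partner into shape cost? The electronic distortion energy of partner B at B3LYP-D3(BJ)/def2-SVP in the gas phase, 13.0 kcal/mol, is smaller than that of partner A, 22.3 kcal/mol. I set that against the attraction between the bent partners. The 22.3 kcal/mol of electronic energy to distort partner A, the 13.0 kcal/mol of electronic energy to distort partner B and the electronic interaction energy of -24.7 kcal/mol between them add up to the barrier of 10.6 kcal/mol in electronic energy above the separated molecules at B3LYP-D3(BJ)/def2-SVP in the gas phase.

One thing remains: where does the step end? The ring is closed, and the calculation finishes the path with a reaction energy that comes to -10.4 kcal/mol between the minima at the two ends of the path, in free energy (low modes after Grimme, 1 atm) at M06-2X/def2-TZVP//B3LYP-D3(BJ)/def2-SVP in the gas phase.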